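Student: How far does the barrier of a step like this one depend on the kind of calculation, and what should I allow for on the next one of its sort?

Tutor: Start with the drawing, `C[C:5](N[C:4](=O)[O:2]N)=[CH2:7]>>C[C:5]1([CH2:7][O:2]N)N[C:4]1=O`, and the groups at its reacting atoms. What changes in this step is this: a carbon-carbon bond forms, a carbon-oxygen bond forms, a carbon-oxygen bond breaks and a carbon-carbon double bond becomes a single bond; the class of this step holds steps that start from one molecule, taken from a public data set and computed anew, that share one pattern of such changes with it. The sorting looks at the changing bonds and at which of them share an atom, at nothing beyond in the molecule; the members hold up to 10 non-hydrogen atoms. The reactant is one open-chain molecule. C5 is an alkene carbon: it carries a methyl group and a nitrogen that bears one hydrogen, and it is double-bonded to the methylene end C7. That nitrogen leads on to C4, a carbonyl carbon, whose remaining partner is O2. O2 in turn carries an amino group. In this one step C4-C5 forms, C7-O2 forms, C4-O2 breaks, and C5-C7 drops to a single bond. At the saddle point the reacting atoms C4, C5, C7 and O2 form a ring of four atoms. New in the product is a three-membered ring of C4, C5 and the nitrogen, with the carbonyl oxygen on C4. C5 now carries the methyl group and a side chain in which the methylene C7 is bonded to O2 and its amino group.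

Both barriers are electronic energies in the gas phase, counted from the minimum at the reactant end of the path, on geometries from B3LYP-D3(BJ)/def2-SVP. 93.4 kcal/mol at M06-2X/def2-TZVP, 90.9 kcal/mol at ωB97M-V/def2-TZVP: this step's barrier moves by -2.5 kcal/mol between the two. Of its class 125 steps are computed alike: for them that move has a median of -2.7 kcal/mol, and eight of ten lie between -3.8 kcal/mol and -1.8 kcal/mol: this step lies inside that span. The barrier at ωB97M-V/def2-TZVP of a next step computed alike is estimated by its barrier at M06-2X/def2-TZVP with the class's median added, give or take 1.1 kcal/mol: the sum lay that near in eight of ten or more of the steps counted. This step's own barriers, 93.4 kcal/mol at M06-2X/def2-TZVP and 90.9 kcal/mol at ωB97M-V/def2-TZVP, differ by 2.5 kcal/mol; the class's median added gives a sum of 90.7 kcal/mol, 0.2 kcal/mol away: within the allowance. The 125 steps counted include this step.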